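`CC(C)[C:8]#[N+:3][O-:7].C[C:2](F)=[CH2:1]>>CC(C)[C:8]1=[N:3][O:7][C@@:2](C)(F)[CH2:1]1`

`CC(C)[C:8]#[N+:3][O-:7].C[C:2](C=O)=[CH2:1]>>CC(C)[C:8]1=[N:3][O:7][C@:2](C)(C=O)[CH2:1]1`

One class holds both reactions shown: taken from left to right as drawn, either one is a 1,3-dipolar cycloaddition of a nitrile oxide to an alkene.

Same in both reactions: the left-hand side holds one and the same nitrile oxide, with an isopropyl group on C8, C8 triple-bonded to N3, and N3 bonded to O7, a positive charge on N3 and a negative charge on O7. Its partner in both is an alkene with a methylene end, C1, and a methyl group on C2. In the fluoro member the other substituent on C2 is a fluorine atom; in the formyl member it is a formyl group, attached through its carbon. That is the one group changed. The right-hand side of each reaction is a single molecule with a ring of five atoms, running C8, N3, O7, C2, C1 and back to C8, and no formal charges. Two bonds are new there: C8-C1 and O7-C2. C8-N3 drops to a double bond and C1-C2 drops to a single bond; the atoms of both pairs stay bonded. On the left the changed group sits on C2, an atom of the alkene double bond. On the right it sits on C2 as well, now a ring carbon bonded to O7, so on both sides it stands directly on an atom whose bonds change.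

Either member's reaction energy is a difference between the separate, relaxed molecules of the two sides: right-hand side less left-hand side; a difference of 1.0 kcal/mol or less is too close to call; above that, the lower reaction energy is the more negative or less positive one; the four numbers rest on the structures optimised at B3LYP-D3(BJ)/def2-SVP, on which the harmonic frequencies are computed at the same level; the level B3LYP-D3(BJ)/def2-SVP and the gas phase are common to the four reaction energies; zero-point correction means adding, for each molecule, the energy that its harmonic vibrations keep at absolute zero.

For the reaction energy in electronic energy the calculation returns -50.4 kcal/mol for the fluoro member and -40.0 kcal/mol for the formyl member: the fluoro member is lower in reaction energy by 10.4 kcal/mol.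

The fluoro member has a reaction energy of -46.7 kcal/mol in the zero-point-corrected energy, the formyl member one of -36.7 kcal/mol; the two differ by 10.0 kcal/mol, with the fluoro member the lower.

Subtracting the fluoro member's reaction energy from the formyl member's gives the energy of a formal exchange: the formyl member's reaction forwards, the fluoro member's backwards.

From electronic energy to the zero-point-corrected energy, +3.7 kcal/mol is the shift of the fluoro member's reaction energy and +3.3 kcal/mol that of the formyl member's: the difference goes from +10.4 kcal/mol to +10.0 kcal/mol, a change of 0.4 kcal/mol.

From 1,017 reactions of this class 935 pairs were formed and counted: one reaction energy shifts by 3.8 kcal/mol and a pair's difference by 0.2 kcal/mol (median sizes); in eight pairs out of ten the difference changes by 0.6 kcal/mol at most; a lower member is named in electronic energy in 676 pairs; in the zero-point-corrected energy that member stays lower in 644, gives way in none, and the call is too close in 32; the pairs counted for the class include this pair.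

If a pair is a new one of this class, the difference in electronic energy serves as the estimate in the zero-point-corrected energy, to within 0.6 kcal/mol eight times out of ten; in 644 of the 676 ranked pairs the lower member stays the same; one reaction energy alone shifts by 3.8 kcal/mol in the median, at least double the 0.2 kcal/mol of a difference; the 0.6 kcal/mol reflects how the differences scatter, not how accurate the harmonic treatment is.

This pair's own difference changes by 0.4 kcal/mol between the two settings, within the rule's 0.6 kcal/mol; the fluoro member stays the lower member, in electronic energy and in the zero-point-corrected energy.

How often such an estimate holds was counted on some computed cases of the class; for further cases it may hold less often.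

With the geometries unchanged, a better level, ωB97M-V/def2-TZVP, gives electronic reaction energies of -57.0 kcal/mol for the fluoro member and -47.0 kcal/mol for the formyl member.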